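Notes to self on methane loss from the cyclic acetal `CC1OCCO1`. On seeing the structures, the forecaster thought of a carbene inserting into a bond of methane, read backwards. Labelled, the step is `C1C[O:6][CH:2]([CH3:7])[O:4]1>>C1C[O:6][C-:2]=[O+:4]1.[CH4:7]`. What the drawing says: C2 sits in a five-membered ring and carries H2, the methyl carbon C7 and the two ring oxygens O4 and O6. C2-H2 breaks, C7-C2 breaks, and C7-H2 forms. Methane leaves, and the ring fragment `[C-:2]1=[O+:4]CC[O:6]1` stays, with a formal negative charge on C2 and a formal positive charge on O4.

The forecast in short. The forecaster reasoned that the lone pairs of the two oxygens would feed the empty orbital on C2 of the product. It reasoned that two bonds given up for one new bond would still leave a costly step. The forecaster assumed that the insertion read backwards should add only a moderate amount on top, somewhat raised because the carbene should be a reluctant electrophile. The guessed barrier was the cost of the step plus that addition, as the forecaster pictured it. The forecaster concluded that so costly a step should have a late transition state, with methane nearly formed and H2 bridging the two carbons. C2-H2 was therefore expected to be clearly stretched, and C7-H2 was expected to be already short.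

Now the calculation, geometry first. At the start, the optimised structure has a C2-H2 distance of 1.11 Å at the reactant end of the path and a C7-C2 distance of 1.51 Å. The saddle point is identified by a single imaginary frequency of 1261i cm-1. The methyl carbon has moved away from the ring there, with a C7-C2 distance of 2.27 Å at the transition state. For the new bond to hydrogen, the saddle point shows a C7-H2 distance of 1.62 Å. The forecast of 1.32 Å for C7-H2 was 0.30 Å too short. The old bond to hydrogen comes out with a C2-H2 distance of 1.14 Å. On this length, the forecast of 1.38 Å for C2-H2 was 0.24 Å too long.

Next question for my notes: how far has each bond come? A word on definitions: the bond orders are of Wiberg's kind, in the IAO basis and the charges are IAO charges, at B3LYP-D3(BJ)/def2-SVP. By that count, C7-C2 has made 42% of its change in bond order at the transition state, while C2-H2 has made 19% of its change in bond order. For the forming bond, C7-H2 has made 18% of its change in bond order. Also worth keeping: C7-C2 is further along than C2-H2 at the transition state, and at the transition state, C7-C2 is further along than C7-H2. The overall figure: on average the three forming and breaking bonds stand at 26% of their change in bond order at the transition state. As to where the saddle point lies, the blind forecast that the transition state would be late does not hold: the transition state is early.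

The charges go with this. The methyl carbon is found as C7 with a charge of -0.39 e at the reactant end of the path and as C7 with a charge of -0.57 e at the transition state. The hydrogen is found as H2 with a charge of 0.09 e at the reactant end of the path and as H2 with a charge of 0.22 e at the transition state.

Finally the energies. Convention for everything below: unless something else is named, an energy here is an electronic energy at ωB97M-V/def2-TZVP on geometries from B3LYP-D3(BJ)/def2-SVP in the gas phase, and a barrier is counted from the minimum at the reactant end of the path. Between its two ends the step has a 35.1 kcal/mol reaction energy in electronic energy between the minima at the two ends of the path at ωB97M-V/def2-TZVP//B3LYP-D3(BJ)/def2-SVP in the gas phase. Checking other functionals, I note a barrier in electronic energy above the minimum at the reactant end of the path at B3LYP-D3(BJ)/def2-SVP in the gas phase that comes to 80.0 kcal/mol. A second check yields a barrier in electronic energy above the minimum at the reactant end of the path at M06-2X/def2-TZVP//B3LYP-D3(BJ)/def2-SVP in the gas phase that comes to 86.0 kcal/mol. The reference value is a barrier in electronic energy above the minimum at the reactant end of the path at ωB97M-V/def2-TZVP//B3LYP-D3(BJ)/def2-SVP in the gas phase that comes to 85.6 kcal/mol. Regarding the height, the blind forecast of 70.0 kcal/mol for the barrier in electronic energy above the minimum at the reactant end of the path at ωB97M-V/def2-TZVP//B3LYP-D3(BJ)/def2-SVP in the gas phase was 15.6 kcal/mol too low.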